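`O=C(c1ccoc1)[N:4]=[S@:6](c1ccccc1)[CH2:7][CH3:2]`

As a synthetic chemist I look at the groups around the sulfur. S6 carries a phenyl group and an ethyl group, and it is double-bonded to N4, which in turn carries a carbonyl group with a furan ring on it. The ethyl group is tied to S6 through C7. Its methyl end is C2, and H2 is one of the hydrogens on that carbon. The whole change, drawn with labels on the reacting atoms, is `O=C(c1ccoc1)[N:4]=[S@:6](c1ccccc1)[CH2:7][CH3:2]>>[CH2:2]=[CH2:7].O=C(c1ccoc1)[NH:4][S:6]c1ccccc1`.

The step drawn here, read from left to right, is a syn elimination of a sulfilimine over five centres, the nitrogen taking the beta hydrogen, giving an alkene and a sulfenamide.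

Reading the two sides against each other, one bond forms, H2-N4, and two break, H2-C2 and C7-S6. N4-S6 drops to a single bond, while C2-C7 rises to a double bond, and that pair of carbons leaves as ethene. The phenyl group stays on S6, S6 stays on N4, and the carbonyl group stays on N4 as well.

The saddle point and the minima on both sides were optimised at B3LYP-D3(BJ)/def2-SVP, and every other level here is a single point on those geometries. Anyone who quotes a barrier quotes it at some level. So how high is this one at each level, and what does the step as a whole cost at each?

The level here is B3LYP-D3(BJ)/def2-SVP in the gas phase and the kind of energy electronic energy, save where another is named; a barrier is measured from the reactant at its lowest located minimum. The climb from the sulfilimine to the saddle point comes to a barrier of 23.8 kcal/mol at B3LYP-D3(BJ)/def2-SVP in the gas phase, in electronic energy, above the reactant at its lowest located minimum. Next stands a barrier of 27.2 kcal/mol at B3LYP/6-31G(d)//B3LYP-D3(BJ)/def2-SVP in the gas phase, in electronic energy, above the reactant at its lowest located minimum. The third figure for the climb is a barrier of 30.0 kcal/mol at PBE0-D3(BJ)/def2-TZVP//B3LYP-D3(BJ)/def2-SVP in the gas phase, in electronic energy, above the reactant at its lowest located minimum.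

Now the two ends of the step, with ethene and the sulfenamide on one side and the sulfilimine on the other. The calculation assigns the step a reaction energy of 1.0 kcal/mol at B3LYP-D3(BJ)/def2-SVP in the gas phase, in electronic energy, between the separate, relaxed molecules of the two sides. Beside that comes a reaction energy of -0.8 kcal/mol at B3LYP/6-31G(d)//B3LYP-D3(BJ)/def2-SVP in the gas phase, in electronic energy, between the separate, relaxed molecules of the two sides. The third entry for the step is a reaction energy of 9.0 kcal/mol at PBE0-D3(BJ)/def2-TZVP//B3LYP-D3(BJ)/def2-SVP in the gas phase, in electronic energy, between the separate, relaxed molecules of the two sides.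

How far does each barrier lie from the one at the level of the geometry? In electronic energy in the gas phase, the change from B3LYP-D3(BJ)/def2-SVP to B3LYP/6-31G(d)//B3LYP-D3(BJ)/def2-SVP raises the barrier, counted from the reactant at its lowest located minimum, by 3.4 kcal/mol. As for the remaining level, in electronic energy in the gas phase, the change from B3LYP-D3(BJ)/def2-SVP to PBE0-D3(BJ)/def2-TZVP//B3LYP-D3(BJ)/def2-SVP raises the barrier, counted from the reactant at its lowest located minimum, by 6.2 kcal/mol.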